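`C[C:1]1=[C:6](c2cccc(C(F)(F)F)c2)[CH2:7][O:5][S@:3](=O)[CH2:2]1`

A methyl group sits on C1 and a phenyl ring sits on C6, and that ring carries a trifluoromethyl group in the meta position to its point of attachment. C1 and C6 are the two carbons of the one carbon-carbon double bond in the sultine `C[C:1]1=[C:6](c2cccc(C(F)(F)F)c2)[CH2:7][O:5][S@:3](=O)[CH2:2]1`. Each of them has a methylene carbon as its ring neighbour: C2 on C1 and C7 on C6. These two methylene carbons carry hydrogens and no further substituent. C2 is bonded to the sulfur atom S3, and C7 is bonded to the oxygen atom O5. S3 and O5 are bonded to each other. S3, drawn with a defined configuration, also bears a second oxygen outside the ring. Counted round, C1, C6, C7, O5, S3 and C2 make up a ring of six atoms. The step as a whole is drawn as `C[C:1]1=[C:6](c2cccc(C(F)(F)F)c2)[CH2:7][O:5][S@:3](=O)[CH2:2]1>>C[C:1]([C:6](c1cccc(C(F)(F)F)c1)=[CH2:7])=[CH2:2].O=[S:3]=[O:5]`. The step drawn here, read from left to right, is a retro-hetero-Diels-Alder loss of sulfur dioxide from a sultine to a diene.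

Two bonds break, C2-S3 and C7-O5, one at each methylene carbon, and each joins a ring carbon to a ring heteroatom. With both of them gone, the ring is open and the sultine has come apart into two molecules, the diene `[CH2:2]=[C:1](C)[C:6](=[CH2:7])c1cccc(C(F)(F)F)c1` and sulfur dioxide `O=[S:3]=[O:5]`. S3 departs with both of its oxygens, O5 and the one outside the ring. On the carbon side, C2-C1 rises to a double bond, C6-C7 rises to a double bond, and C1-C6 drops to a single bond. On the sulfur side, O5-S3 gains double-bond character, and both oxygens are drawn doubly bonded to S3 in the product. No pair of atoms that is unbonded in the sultine becomes bonded in the products, and no hydrogen moves. The methyl group stays on C1 and the substituted phenyl ring stays on C6, and these two carbons are the inner carbons of the diene. C2 and C7 are its two terminal methylene groups. The carbon that loses sulfur, C2, is therefore the neighbour of the methyl-bearing carbon, and the carbon that loses oxygen, C7, is the neighbour of the aryl-bearing carbon.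

A bond's progress is the share made of its change in Wiberg bond order from end to end of the path; the energies, electronic, in the gas phase, at B3LYP-D3(BJ)/def2-SVP, count from the minimum at the reactant end of the path. The step has a barrier of 15.6 kcal/mol and a reaction energy of +5.5 kcal/mol. At the saddle point C2-S3 measures 2.21 Å (bond order 0.45) and C7-O5 measures 2.00 Å (bond order 0.38). 54%: so far, on the mean, the two breaking bonds have come at the saddle point; over 276 steps of the class, computed alike, the median is 55%, and the middle eight tenths run from 53% to 57%: this step lies at the lower edge of that span, within a point of its end. Of these steps the half with a reaction energy of +7.3 kcal/mol or under has its saddle points at a median of 54%, the other half at 56%: in this class the bonds have come less far at the saddle points of the less uphill steps; this step is of the less uphill half. Three classes, computed alike and ordered by their median reaction energies, each with that median and, behind it, the median of how far the bonds have come at its saddle points: a 1,3-dipolar cycloaddition of a nitrile oxide to a nitrile, 69 steps: -52.6 kcal/mol, 21%; a four-electron ring opening of a 2H-oxete, 237 steps: -27.4 kcal/mol, 49%; this step's class, 276 steps: +7.3 kcal/mol, 55%. Within 2 points of the median of this step's class: there lie eight of ten or more of its steps, and so much a next step of the class has to allow for; less far the less uphill that next step is.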